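In `FC(c1cccc(-c2nc(N(C[CH:1]=[CH2:4])C(c3ccc(Nc4ccncn4)cc3)=O)[c:8]o2)c1F)(F)F>>c1(-c2c(F)c(ccc2)C(F)(F)F)nc2N(C[CH:1][CH2:4][c:8]2o1)C(=O)c1ccc(Nc2ncncc2)cc1` we have one bond to make, C4-C8, and none to break. C4-C1 drops to a single bond. The reaction is a six-membered ring closure by an aryl radical on an allyl group. Let us look at what stands on the reacting atoms. C8 is the radical carbon of the five-membered ring, and it carries no hydrogen. Its two ring neighbours are the ring oxygen and the carbon that bears the amide nitrogen. C4 is the terminal methylene of the allyl group, and C1 is the inner carbon, joined through a methylene to that same nitrogen. So the tether runs from the alkene back to the ring, and the new ring contains that nitrogen. In the product, the unpaired electron sits on C1.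

What do we want to know at the transition state? How far apart are C4 and C8 there, and what has become of the double bond? We find C4-C8 measuring 2.45 Å at the transition state, beside C4-C1 measuring 1.34 Å in the transition structure. We set that against the reactant, which has C4-C1 of length 1.33 Å at the reactant end. On the product side we have C4-C8 of length 1.48 Å at the product end of the path, beside a C4-C1 separation of 1.50 Å at the end of the path.

Now we come to the energies, and the scale is gas-phase free energy (low modes after Grimme, 1 atm and 298 K), from the minimum at the start of the path. The source of coordinates and energies is the neural network potential OrbMol v2. How high is the climb to that transition state? The calculation gives a barrier of 3.4 kcal/mol. And where does the step come out? For the whole step we have a reaction energy of -45.8 kcal/mol, between the path's two minima. The path was traced from a single starting conformer. The potential was fitted to ωB97M-V/def2-TZVPD.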